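The question is how high the barrier of the step below is, and which number deserves that name. The ring of `C[n:8]1[n:1][n:3][c:6](-c2ccc(-c3ccc(Cl)cc3)o2)[n:9]1` holds four nitrogen atoms and one carbon atom. A methyl group sits on N8, and C6 carries a furan ring that itself bears a chlorophenyl group. N9 lies between N8 and C6, and N1 and N3 carry no substituent. The step as drawn is `C[n:8]1[n:1][n:3][c:6](-c2ccc(-c3ccc(Cl)cc3)o2)[n:9]1>>C[N-:8][N+:9]#[C:6]c1ccc(-c2ccc(Cl)cc2)o1.[N:1]#[N:3]`. As drawn, from left to right, this step is a loss of dinitrogen from a 2,5-disubstituted tetrazole to a nitrile imine.

Two ring bonds break, C6-N3 and N8-N1. Atoms N1 and N3 leave as `N#N`. Atoms N8, N9 and C6 remain bonded in a chain in `C[N-:8][N+:9]#[C:6]c1ccc(-c2ccc(Cl)cc2)o1`, with the methyl group still on N8 and the furan ring still on C6.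

The forecaster reasoned that the price of the step lay in giving up the stabilised ring and making a high-energy dipole. It reasoned that the reward would be the very strong triple bond of the leaving dinitrogen. The forecaster expected the conjugated furan ring to spread the positive character developing on C6 and to ease both barrier and product energy slightly. The methyl group on N8 was thought to do little. The forecaster judged the balance of lost ring against gained dinitrogen to be unfavourable for the reaction energy.

For the numbers, energies are given in electronic energy at ωB97M-V/def2-TZVP//B3LYP-D3(BJ)/def2-SVP in the gas phase, unless something else is named, and a barrier is counted from the reactant at its lowest located minimum. The calculation gives a barrier of 51.5 kcal/mol in electronic energy above the reactant at its lowest located minimum at ωB97M-V/def2-TZVP//B3LYP-D3(BJ)/def2-SVP in the gas phase. The blind forecast of 38.0 kcal/mol for the barrier in electronic energy above the reactant at its lowest located minimum at ωB97M-V/def2-TZVP//B3LYP-D3(BJ)/def2-SVP in the gas phase came out 13.5 kcal/mol too low.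

Zero-point energy is the vibrational energy that a molecule keeps even in its lowest state. Including that term gives a barrier of 47.8 kcal/mol in electronic energy with zero-point energy above the reactant at its lowest located minimum at ωB97M-V/def2-TZVP//B3LYP-D3(BJ)/def2-SVP in the gas phase. Next comes a barrier of 48.4 kcal/mol in enthalpy above the reactant at its lowest located minimum at ωB97M-V/def2-TZVP//B3LYP-D3(BJ)/def2-SVP in the gas phase. Then comes a barrier of 46.8 kcal/mol in free energy (harmonic, 1 atm) above the reactant at its lowest located minimum at ωB97M-V/def2-TZVP//B3LYP-D3(BJ)/def2-SVP in the gas phase. The low modes, treated separately, give a barrier of 47.0 kcal/mol in free energy (low modes after Grimme, 1 atm) above the reactant at its lowest located minimum at ωB97M-V/def2-TZVP//B3LYP-D3(BJ)/def2-SVP in the gas phase. Changing the standard state gives a barrier of 46.8 kcal/mol in free energy (harmonic, 1 M) above the reactant at its lowest located minimum at ωB97M-V/def2-TZVP//B3LYP-D3(BJ)/def2-SVP in the gas phase and a barrier of 47.0 kcal/mol in free energy (low modes after Grimme, 1 M) above the reactant at its lowest located minimum at ωB97M-V/def2-TZVP//B3LYP-D3(BJ)/def2-SVP in the gas phase.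

Where does the step lead? The step has a 23.8 kcal/mol reaction energy in electronic energy between the minima at the two ends of the path at ωB97M-V/def2-TZVP//B3LYP-D3(BJ)/def2-SVP in the gas phase. The path also has a 21.6 kcal/mol reaction energy in electronic energy between the minima at the two ends of the path at B3LYP-D3(BJ)/def2-SVP in the gas phase. The products show a 25.2 kcal/mol reaction energy in electronic energy between the separate, relaxed molecules of the two sides at ωB97M-V/def2-TZVP//B3LYP-D3(BJ)/def2-SVP in the gas phase. As for where the step ends, the blind forecast of 12.0 kcal/mol for the reaction energy in electronic energy between the separate, relaxed molecules of the two sides at ωB97M-V/def2-TZVP//B3LYP-D3(BJ)/def2-SVP in the gas phase came out 13.2 kcal/mol too low.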